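`[C:2]([c:9]1sc([n:4][c:8]1-[c:1]1[cH:3]c(cc[c:6]1[CH3:5])C)NC(c1ccc(S(=O)(=O)N2CCCCC2)cc1)=O)#C`

A: The chain of rings starts at a piperidine, whose nitrogen carries a sulfonyl group on a benzene ring. An amide links that ring to a five-membered thiazole, and C8 of the thiazole is bonded to C1 of a second benzene ring, which bears methyl groups.

B: Here is the drawing. `[C:2]([c:9]1sc([n:4][c:8]1-[c:1]1[cH:3]c(cc[c:6]1[CH3:5])C)NC(c1ccc(S(=O)(=O)N2CCCCC2)cc1)=O)#C` The bond to watch is C8-C1, the link between the thiazole and the methyl-bearing ring.

A: The motion is the passage of two linked aromatic rings through a common plane. Of the four atoms beside the axis, C6 bears a methyl group, C3 bears a hydrogen, C9 bears an alkyne carbon and N4 is bare.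

B: The source of coordinates and energies is a neural network potential, OrbMol v2. Before any of those runs, a forecaster had only the drawing and the motion to work from.

A: The forecaster reasoned that this flat form was the easier of the planar arrangements, because the methyl on C6 faced the nitrogen lone pair at N4 rather than the alkyne. The five-membered ring, the forecaster noted, splayed its substituents outward and relieved crowding, and the methyl hydrogens, H5 among them, could sit beside N4 with little penalty, perhaps even with a faint electrostatic attraction. On the far edge the forecaster saw H3 pressing against the linear alkyne at C2, a modest clash with a thin group, yet a real one with C2 lying in the ring plane. Flattening, the forecaster added, regained conjugation between the rings and offset part of that strain. For the start the forecaster pictured rings held out of the plane by the methyl and the ethynyl group together, though neither was bulky enough to force a perpendicular arrangement, and conjugation kept some pull towards the plane. The forecaster therefore settled on a small barrier, built from the methyl-nitrogen and hydrogen-alkyne contacts and reduced by the regained conjugation.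

B: Now the calculation. Only this passage was computed, not the one that brings C9 past C6. Which atoms meet on the way through?

A: At the transition state C9 faces C3 and N4 faces C6. On the edge where C9 faces C3, the closest contact at the saddle point is C2···H3 at 2.23 Å. At the transition state, where N4 meets C6, N4···H5 is down to 2.54 Å.

B: How far do the rings turn?

A: At the transition state the twist about C8-C1 comes to 0°; it is about 50° in the first minimum and about 50° in the second minimum. The torsion C9-C8-C1-C6 is 180° in the transition state. For the twist at the start the guess, 50°, equals what was computed.

B: What do the bond and the angle at the axis do?

A: C8-C1 measures 1.49 Å in the transition structure, against 1.48 Å in the first minimum and 1.48 Å in the second minimum. The angle C9-C8-C1 passes from 125° through 128° at the saddle point to 125°.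

B: And the energies?

A: Values are gas-phase electronic energy, measured from the starting minimum. The passage carries a 4.2 kcal/mol barrier. The path was followed from a single starting conformer. On the barrier the forecaster named 3.5 kcal/mol, which is 0.7 kcal/mol too low.

B: The potential approximates ωB97M-V/def2-TZVPD. End minus start is 0.2 kcal/mol, too little to call one the lower.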